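`O=c1o[cH:1][c:8](C(F)(F)F)[cH:7][cH:4]1.COB(OC)[C:3]#[CH:6]>>COB(OC)[C:3]1=[CH:6][C@@H:4]2C(=O)O[C@H:1]1[C:8](C(F)(F)F)=[CH:7]2`

`O=c1o[cH:1][c:8](C(F)(F)F)[cH:7][cH:4]1.CC(C)(C)[C:3]#[CH:6]>>CC(C)(C)[C:3]1=[CH:6][C@H:4]2C(=O)O[C@@H:1]1[C:8](C(F)(F)F)=[CH:7]2`

Taken from left to right as drawn, the one reaction is a Diels-Alder reaction of a 2-pyrone with an alkyne and so is the other.

In the dimethoxyboryl member and in the tert-butyl member alike, the left-hand side holds the same pyrone, a six-membered ring with the trifluoromethyl group on C8, the ring oxygen bonded to C1 and the carbonyl carbon bonded to C4. Its partner on the left-hand side is a terminal alkyne, with C3 triple-bonded to C6 and a hydrogen on C6. The right-hand side of each reaction is one bridged bicyclic molecule. Two bonds form, C4-C6 and C1-C3. C1 and C4 are the bridgeheads of the product, joined by three two-atom bridges: C3 and C6, C8 and C7, and the carbonyl carbon with the ring oxygen. C6-C3, a triple bond on the left-hand side, is a double bond on the right-hand side. C8-C1 and C4-C7, double bonds in the pyrone as drawn, are single bonds in the product, and C7-C8, a single bond in the pyrone as drawn, is a double bond there. No pair of atoms bonded on the left-hand side is unbonded on the right-hand side. The one group that is changed is the substituent on C3: dimethoxyboryl, attached through boron, in the dimethoxyboryl member, and tert-butyl, attached through its central carbon, in the tert-butyl member. On the left-hand side this group sits on the alkyne carbon C3; on the right-hand side it sits on the alkene carbon C3, which is bonded to C1. It therefore stands directly on an atom whose bonds change, and next to C6, the other such atom of the alkyne.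

The same structures, those optimised at B3LYP-D3(BJ)/def2-SVP, are used at both levels; both reaction energies are defined alike: the difference between the separate, relaxed molecules of the two sides, with the left-hand side subtracted; neither the kind of energy nor the medium changes: each number is an electronic reaction energy in the gas phase; reaction energies are ranked with their signs, the more negative being the lower, and not ranked at 1.0 kcal/mol or less apart.

The dimethoxyboryl member's reaction energy at B3LYP-D3(BJ)/def2-SVP amounts to -35.6 kcal/mol, the tert-butyl member's to -40.3 kcal/mol: the tert-butyl member is lower in reaction energy by 4.7 kcal/mol.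

Taken at B3LYP-D3(BJ)/def2-TZVP, the reaction energy is -28.5 kcal/mol in the dimethoxyboryl member's case and -32.4 kcal/mol in the tert-butyl member's; the tert-butyl member's reaction energy is the lower of the two, by 3.9 kcal/mol.

The difference, the tert-butyl member's reaction energy less the dimethoxyboryl member's, is what a formal exchange would cost or give: the tert-butyl member's reaction forwards together with the dimethoxyboryl member's backwards.

As the level changes, the dimethoxyboryl member's reaction energy shifts by +7.1 kcal/mol, the tert-butyl member's by +7.9 kcal/mol; that takes the difference from -4.7 kcal/mol to -3.9 kcal/mol: a change of 0.8 kcal/mol.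

For this class the count runs over 533 pairs, which draw on 315 reactions: the median sizes are 7.0 kcal/mol for the shift of a reaction energy and 0.5 kcal/mol for the change of a difference; in eight pairs out of ten the change stays at 1.0 kcal/mol or less; a lower member can be named at B3LYP-D3(BJ)/def2-SVP in 414 pairs: at B3LYP-D3(BJ)/def2-TZVP the same member is lower in 377, the other in none, and the call is too close in 37; this pair is part of that count.

If the pair is a new one of this class, the difference at B3LYP-D3(BJ)/def2-SVP serves as the estimate at B3LYP-D3(BJ)/def2-TZVP, to within 1.0 kcal/mol eight times out of ten; the ranking is kept in 377 of 414 ranked pairs; one reaction energy alone shifts by 7.0 kcal/mol in the median, at least double the 0.5 kcal/mol of a difference; what is measured is the change of level, not the error of either level.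

Carried over unchanged, this pair's difference would be off by 0.8 kcal/mol, within the 1.0 kcal/mol allowed; the tert-butyl member stays the lower member, at B3LYP-D3(BJ)/def2-SVP and at B3LYP-D3(BJ)/def2-TZVP.

How often such an estimate holds was counted on some computed cases of the class; for further cases it may hold less often.

B3LYP-D3(BJ)/def2-TZVP puts the reaction energies too high: on the same geometries ωB97M-V/def2-TZVP gives -36.5 kcal/mol for the dimethoxyboryl member and -41.4 kcal/mol for the tert-butyl member.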